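In `c1(cc(no1)NC(=O)Nc1ccc(-c2nc3cc([cH:2][cH:8]n3c2)OC)cc1)C(C)(C)C.[CH3:1]>>O=C(Nc1ccc(-c2nc3n(c2)[CH:8][C@@H:2]([CH3:1])C(OC)=C3)cc1)Nc1noc(c1)C(C)(C)C`, the bond to be made is C2-C1, between a ring carbon of the substrate and the carbon of the methyl radical, and no bond breaks as drawn. The change drawn is an addition of a small carbon radical to a ring carbon of a six-membered aromatic ring. The ring bond C2-C8 falls to a single bond in the product as drawn. In the substrate, C2 and C8 each carry one hydrogen. The other ring neighbour of C2 is the carbon that bears the methoxy group, and C8 is joined to the ring nitrogen shared with the fused five-membered ring. That five-membered ring carries a benzene ring with a urea link to a tert-butyl isoxazole. In the product, C2 bears a hydrogen and the new methyl group, C8 is drawn as the radical centre, and the methoxy-bearing carbon forms a carbon-carbon double bond to the neighbouring ring carbon. How close do C2 and C1 stand at the transition state, and how long is C2-C8 there? The optimised saddle point has C2-C1 at 2.20 Å at the transition state and C2-C8 at 1.38 Å in the transition state. The structures on either side of it show C2-C8 measuring 1.35 Å in the path's first minimum and C2-C8 at 1.49 Å in the path's last minimum. The new bond appears in the product with a C2-C1 distance of 1.54 Å in the path's last minimum. How high is the barrier, and what is the reaction energy? Numbers mean gas-phase electronic energy, counted from the separated molecules. The neural network potential OrbMol v2 provided the energies and coordinates. The calculation arrives at a barrier that comes to 9.4 kcal/mol. The step comes with a -18.7 kcal/mol reaction energy between the separate, relaxed molecules of the two sides. A single initial conformer stands behind the barrier. The potential stands in for ωB97M-V with def2-TZVPD. A correction fitted to DFT on like steps raised the energy of the separated reactants by four tenths of a kcal/mol.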